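`C[C:9]#[N+:6][CH2-:2].CCC/[CH:5]=[CH:8]/C>>CCC[C@@H:5]1[C:9](C)=[N:6][CH2:2][C@H:8]1C`

`C[C:9]#[N+:6][CH2-:2].C/[CH:8]=[CH:5]/CC#N>>C[C:9]1=[N:6][CH2:2][C@@H:8](C)[C@@H:5]1CC#N`

As drawn, from left to right, either reaction is a 1,3-dipolar cycloaddition of a nitrile ylide to an alkene.

The single change between the two structures is the group on C5 of the alkene: a propyl group in the propyl member, a cyanomethyl group in the cyanomethyl member. The other molecule is identical in both members: a nitrile ylide in which N6 carries the formal positive charge, C2 is a methylene end with the formal negative charge, and C9 bears a methyl group. The alkene has its double bond between C5 and C8, and C8 bears a methyl group. In each member two bonds form, C9-C5 and C2-C8, and C5-C8 drops to a single bond. No bond is drawn as breaking. The changed group sits on C5, an atom that gains a bond. In the cyanomethyl member a methylene carbon links C5 to the cyano group; in the propyl member an unbranched chain of three carbons stands at that position. Each product is a five-membered ring of C2, N6, C9, C5 and C8. In it N6 is double-bonded to C9, which keeps its methyl group, and C2 is a ring methylene. C5 and C8 are stereocentres in both products.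

Either member's barrier starts from the separated molecules; the level and the medium stay the same throughout: B3LYP-D3(BJ)/def2-SVP, in the gas phase; a gap is called only where it is larger than 1.0 kcal/mol; both kinds of energy rest on the geometries computed at B3LYP-D3(BJ)/def2-SVP, and the harmonic frequencies are computed there too; zero-point-corrected means that the zero-point energy of the harmonic vibrations is added to the electronic energy. The propyl member's barrier stands at 6.1 kcal/mol and the cyanomethyl member's at 3.0 kcal/mol in electronic energy; the cyanomethyl member's is the lower by 3.1 kcal/mol. In the zero-point-corrected energy the calculation gives 7.0 kcal/mol for the propyl member and 4.1 kcal/mol for the cyanomethyl member; between the two lies a gap of 2.9 kcal/mol, the cyanomethyl member being the lower. Going from electronic energy to the zero-point-corrected energy, the barrier of the propyl member moves by +0.9 kcal/mol, that of the cyanomethyl member by +1.1 kcal/mol; with its sign, as the cyanomethyl member's barrier less the propyl member's, the gap reads -3.1 kcal/mol and then -2.9 kcal/mol: a move of 0.2 kcal/mol. Over 128 counted pairs, made of 130 reactions of this class, a barrier's move has a median size of 1.3 kcal/mol, a gap's move one of 0.2 kcal/mol, and eight of ten gaps move by no more than 0.4 kcal/mol; of the 94 pairs whose gap is called in electronic energy, the order in the zero-point-corrected energy is the same in 93, the reverse in none and too close to call in 1; the class's count takes in this pair too. For a further pair of this class, the estimate of the gap in the zero-point-corrected energy is the gap in electronic energy, to within 0.4 kcal/mol in eight cases of ten; the barriers themselves move at least twice as far: 1.3 kcal/mol in the median against 0.2 kcal/mol; the 0.4 kcal/mol comes from the spread of the gaps' moves and says nothing of the error of the harmonic treatment. With 0.2 kcal/mol, the move of this pair's gap lies within the allowance of 0.4 kcal/mol; the cyanomethyl member has the lower barrier in electronic energy and in the zero-point-corrected energy alike: the order holds.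

How often such an estimate holds was counted on some computed cases of the class; for further cases it may hold less often.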